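`CO[C-:1]([CH:8]=[CH2:3])[N+:5]#[C:4]C>>CO[C:1]1=[CH:8][CH2:3][C:4](C)=[N:5]1`

`C[Si](C)(C)[C-:1]([CH:8]=[CH2:3])[N+:5]#[C:4]C>>C[Si](C)(C)[C:1]1=[CH:8][CH2:3][C:4](C)=[N:5]1`

Taken from left to right as drawn, each of the two reactions is a 1,5-electrocyclisation of a C-vinyl nitrile ylide.

The methoxy member and the trimethylsilyl member share the same five reacting atoms: C1, C8, C3, C4 and N5. Each left-hand side is an open chain with a formal negative charge on C1 and a formal positive charge on N5. There, C1 carries a vinyl unit, in which C8 is joined to C3 by a double bond, and N5 is joined to C1 and, by a triple bond, to C4. Each right-hand side is an uncharged five-membered ring. The new bond is C4-C3, which closes the ring of C1, C8, C3, C4 and N5. C1-C8 rises to a double bond, and C8-C3 drops to a single bond. C4-N5 is drawn triple on the left-hand side and double on the right-hand side, and the formal charges on C1 and N5 are gone. No connection between two atoms is lost. The one group that is changed stands on C1 on both sides: a methoxy group joined through oxygen in the methoxy member, a trimethylsilyl group joined through silicon in the trimethylsilyl member. C1 is an atom whose bonds change, through C1-C8. It is no end of the new bond: C8 stands between it and C3, and N5 between it and C4.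

One definition serves both members: right-hand side less left-hand side, taken between the reactant and the product, each at its lowest located minimum; reactants and products keep the structures optimised at B3LYP-D3(BJ)/def2-SVP, at whichever level their energy is computed; the reaction energies compared are electronic ones, for the gas phase; lower means more negative or less positive, and a lower member is named only where the two differ by more than 1.0 kcal/mol.

Taken at B3LYP/def2-SVP, the reaction energy is -44.9 kcal/mol in the methoxy member's case and -39.3 kcal/mol in the trimethylsilyl member's; the two differ by 5.6 kcal/mol, with the methoxy member the lower.

For the reaction energy at B3LYP-D3(BJ)/def2-SVP the calculation returns -45.8 kcal/mol for the methoxy member and -38.9 kcal/mol for the trimethylsilyl member: the methoxy member is lower in reaction energy by 6.9 kcal/mol.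

Run the trimethylsilyl member's reaction forwards and the methoxy member's backwards, on paper: the energy of that exchange is the trimethylsilyl member's reaction energy less the methoxy member's.

The shifts from B3LYP/def2-SVP to B3LYP-D3(BJ)/def2-SVP are -0.9 kcal/mol (the methoxy member) and +0.4 kcal/mol (the trimethylsilyl member); with its sign, the difference is +5.6 kcal/mol before and +6.9 kcal/mol after the change, 1.3 kcal/mol apart.

For 121 counted pairs from 108 reactions of the class, a pair's difference changes by a median of 0.5 kcal/mol, against 0.9 kcal/mol for a reaction energy alone, both as sizes; in eight pairs out of ten the change is 0.9 kcal/mol or less; a lower member can be named at B3LYP/def2-SVP in 87 pairs: at B3LYP-D3(BJ)/def2-SVP the same member is lower in 78, the other in none, and the call is too close in 9; this pair was itself counted for the class.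

For a pair of the class that was not counted, no correction is applied: the difference at B3LYP/def2-SVP is taken over at B3LYP-D3(BJ)/def2-SVP, and eight times out of ten that misses by 0.9 kcal/mol or less; in 78 of the 87 ranked pairs the lower member stays the same; a difference changes by 0.5 kcal/mol in the median, a reaction energy on its own shifts by 0.9 kcal/mol: more, though not twice as much; the 0.9 kcal/mol reflects how the differences scatter, not how accurate either level is.

In this pair the difference changes by 1.3 kcal/mol, outside the rule's 0.9 kcal/mol; at B3LYP/def2-SVP as at B3LYP-D3(BJ)/def2-SVP, the lower reaction energy belongs to the methoxy member.

How often such an estimate holds was counted on some computed cases of the class; for further cases it may hold less often.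

On the same geometries the more reliable ωB97M-V/def2-TZVP gives reaction energies of -54.4 kcal/mol for the methoxy member and -49.0 kcal/mol for the trimethylsilyl member.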